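One four-membered ring, two ways of opening it. The two reactions are `C[C:5]1=[CH:1][C:3](=O)[C@:4]1(C)c1ccco1>>C/[C:5]([CH:1]=[C:3]=O)=[C:4](\C)c1ccco1` and `C[C:5]1=[CH:1][C:3](=O)[C@@:4]1(C)c1ccco1>>C/[C:5]([CH:1]=[C:3]=O)=[C:4](/C)c1ccco1`, and their starting structures, `C[C:5]1=[CH:1][C:3](=O)[C@:4]1(C)c1ccco1` and `C[C:5]1=[CH:1][C:3](=O)[C@@:4]1(C)c1ccco1`, join the same atoms in the same sequence and differ in the sense drawn at C4. These starting structures are mirror images, and either enantiomer can take either path. What separates the paths is the alkene at the far end, and each path goes by the name of that alkene.

Reading round the ring: C3 carries the carbonyl oxygen, C1 carries a hydrogen, C5 carries a methyl group and is double-bonded to C1, and C4 closes the ring between C5 and C3. C4 bears a methyl group and a furan ring. One bond breaks in each path, C3-C4, and the ring opens to a chain. C1-C5 drops to a single bond. C3-C1 rises to a double bond, and C5-C4 rises to a double bond. C3 starts as a carbonyl carbon inside the ring and ends as the central carbon of a ketene, with double bonds to C1 and to oxygen. C4 starts with four single bonds and ends as an alkene carbon. The furan ring and both methyl groups stay on the atoms that carry them.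

The bonds therefore give no way of telling the paths apart. The drawn products do: the Z-alkene path leads to `C/[C:5]([CH:1]=[C:3]=O)=[C:4](\C)c1ccco1` and the E-alkene path to `C/[C:5]([CH:1]=[C:3]=O)=[C:4](/C)c1ccco1`. Between these two drawings, the methyl group and the furan ring on C4 have exchanged places across C5-C4.

Several questions stay open. How far has each path come at its transition state? What barrier does each path have? Do the two open chains differ in energy?

The bond to watch is the one that breaks, through its distance and the progress of its bond order. Throughout, the bond orders are of Wiberg's kind, in the IAO basis, at B3LYP-D3(BJ)/def2-SVP. Along the reaction coordinate, the transition state is late in both paths. Setting the two saddle points beside each other, the two paths are about the same in the C3-C4 distance and the share of its change in bond order that C3-C4 has made, all at the transition state. The drawings keep apart the placing of the methyl group and the furan ring on C4.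

Now the energies, where unless the sentence names something else, read every energy as electronic energy at ωB97M-V/def2-TZVP on geometries from B3LYP-D3(BJ)/def2-SVP in the gas phase and every barrier as measured from the minimum at the reactant end of the path. For the two ring openings, from the Z-alkene path to the E-alkene path the barrier in electronic energy above the minimum at the reactant end of the path at ωB97M-V/def2-TZVP//B3LYP-D3(BJ)/def2-SVP in the gas phase goes down by 2.3 kcal/mol, from 30.4 kcal/mol to 28.1 kcal/mol. On these barriers, the E-alkene path is favoured over the Z-alkene path, of the paths computed.

What of the far end of each path? For the two open chains, the reaction energy in electronic energy between the minima at the two ends of the path at ωB97M-V/def2-TZVP//B3LYP-D3(BJ)/def2-SVP in the gas phase on the Z-alkene path, 3.7 kcal/mol, and that on the E-alkene path, 3.1 kcal/mol, are about the same.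

The optimised geometries carry barriers of their own. The Z-alkene path shows a barrier on the Z-alkene path of 25.9 kcal/mol in electronic energy above the minimum at the reactant end of the path at B3LYP-D3(BJ)/def2-SVP in the gas phase. The E-alkene path shows a barrier on the E-alkene path of 22.7 kcal/mol in electronic energy above the minimum at the reactant end of the path at B3LYP-D3(BJ)/def2-SVP in the gas phase.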